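What sits on the reacting atoms? The step as drawn is `N#CC[N:6]=[N+:8]=[N-:4].CO[C:3]1=[CH:5]CCC1=O>>CO[C@@:3]12C(=O)CC[C@@H:5]1[N:6](CC#N)[N:8]=[N:4]2`. On the azide, N6 carries the cyanomethyl group, N8 stands in the middle and N4 is the bare terminal nitrogen. On the ring alkene, C3 carries the methoxy group and is joined to the ketone carbon, while C5 carries one hydrogen and is joined to a ring methylene.

As drawn, from left to right, this step is a 1,3-dipolar cycloaddition of an azide to an alkene.

Which bonds have to change? N6-C5 forms and N4-C3 forms. C5-C3 drops to a single bond, and so does N6-N8. The product holds a new ring of five atoms, fused to the ketone ring.

What could the structures alone say about the cost? The forecaster reasoned that the methoxy group and the ketone would pull the alkene in opposite directions, leaving it moderately electron-poor. It reasoned that the cyanomethyl group would weaken the azide as a donor, and it judged the two partners poorly matched. The forecaster expected a further cost at C3, where the new bond would have to squeeze past the substituents. The forecaster argued that the tightly organized transition state would add to the barrier. For the whole step, two new sigma bonds at the expense of two pi bonds should release energy. Lost conjugation and the fused geometry should take back part of that gain.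

Before any number means anything, the terms of the count have to be fixed: the level is ωB97M-V/def2-TZVP//B3LYP-D3(BJ)/def2-SVP in the gas phase, the energies are given in electronic energy and a barrier is counted from the separated molecules, unless something else is named. How high is the climb, then? The calculation gives a 20.7 kcal/mol barrier at ωB97M-V/def2-TZVP//B3LYP-D3(BJ)/def2-SVP in the gas phase, in electronic energy, above the separated molecules. The blind forecast of 23.0 kcal/mol for the barrier in electronic energy above the separated molecules at ωB97M-V/def2-TZVP//B3LYP-D3(BJ)/def2-SVP in the gas phase came out 2.3 kcal/mol too high.

A sceptic asks next how much that figure owes to the method. Level after level on the same structures (the saddle point and the minima on both sides, from B3LYP-D3(BJ)/def2-SVP), the barrier in electronic energy above the separated molecules in the gas phase reads 12.3 kcal/mol at B3LYP-D3(BJ)/def2-SVP, 19.0 kcal/mol at M06-2X/6-311+G(d,p), 17.5 kcal/mol at M06-2X/6-31G(d), 17.9 kcal/mol at PBE0-D3(BJ)/def2-TZVP and 20.7 kcal/mol at ωB97M-V/def2-TZVP. What does each of these amount to against the level of the geometry? With B3LYP-D3(BJ)/def2-SVP as the reference, M06-2X/6-311+G(d,p)//B3LYP-D3(BJ)/def2-SVP gives a barrier, counted from the separated molecules, that is 6.7 kcal/mol higher, in electronic energy in the gas phase. In the same way, with B3LYP-D3(BJ)/def2-SVP as the reference, M06-2X/6-31G(d)//B3LYP-D3(BJ)/def2-SVP gives a barrier, counted from the separated molecules, that is 5.2 kcal/mol higher, in electronic energy in the gas phase. Finally, with B3LYP-D3(BJ)/def2-SVP as the reference, PBE0-D3(BJ)/def2-TZVP//B3LYP-D3(BJ)/def2-SVP gives a barrier, counted from the separated molecules, that is 5.6 kcal/mol higher, in electronic energy in the gas phase.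

And what happens once a continuum surrounds the molecules? Going from the gas phase to a conductor-like polarizable continuum model of acetonitrile at B3LYP-D3(BJ)/def2-SVP, in electronic energy, raises the barrier, counted from the separated molecules, by 3.0 kcal/mol. With the second model of that solvent, going from the gas phase to the SMD (solvation model based on density) continuum model of acetonitrile at B3LYP-D3(BJ)/def2-SVP, in electronic energy, raises the barrier, counted from the separated molecules, by 1.5 kcal/mol. For the other solvent, going from the gas phase to a conductor-like polarizable continuum model of toluene at B3LYP-D3(BJ)/def2-SVP, in electronic energy, raises the barrier, counted from the separated molecules, by 1.7 kcal/mol. Last, going from the gas phase to the SMD (solvation model based on density) continuum model of toluene at B3LYP-D3(BJ)/def2-SVP, in electronic energy, moves the barrier, counted from the separated molecules, by 0.5 kcal/mol: the two values count as about the same.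

Where does the step lead? The path ends with a -22.8 kcal/mol reaction energy at ωB97M-V/def2-TZVP//B3LYP-D3(BJ)/def2-SVP in the gas phase, in electronic energy, between the minima at the two ends of the path. The same path shows a -17.3 kcal/mol reaction energy at B3LYP-D3(BJ)/def2-SVP in the gas phase, in electronic energy, between the minima at the two ends of the path. The step also carries a -26.4 kcal/mol reaction energy at ωB97M-V/def2-TZVP//B3LYP-D3(BJ)/def2-SVP in the gas phase, in electronic energy, between the separate, relaxed molecules of the two sides. The blind forecast of -28.0 kcal/mol for the reaction energy in electronic energy between the separate, relaxed molecules of the two sides at ωB97M-V/def2-TZVP//B3LYP-D3(BJ)/def2-SVP in the gas phase came out 1.6 kcal/mol too low, which counts as a hit.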